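Question: how does the reaction `[CH:9]#[N+:5][S-:1].C[C:4](C)=[CH:8]c1ccccc1Cl>>C[C:4]1(C)[S:1][N:5]=[CH:9][C@@H:8]1c1ccccc1Cl` run along its path, and where on that path does its transition state lie?

Two new bonds have to be made, C9-C8 and S1-C4, and no bond has to be broken outright. C9-C8 forms between the carbon of the nitrile sulfide, which bears one hydrogen, and C8 of the alkene, the carbon that carries one hydrogen and the ortho-chlorophenyl group. S1-C4 forms between the terminal sulfur and C4, the alkene carbon that carries two methyl groups. Two further bonds are drawn differently on the two sides: C9-N5 is drawn triple on the left and double on the right, and C8-C4 is drawn double on the left and single on the right. On the left, N5 bears the formal positive charge and S1 the formal negative charge. On the right, neither formal charge remains, and S1 is bonded to N5 and C4.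

The product holds a five-membered ring. Going round it, the ring runs from S1 to N5, C9, C8, C4 and back to S1. The aryl group stays on C8, and the two methyl groups stay on C4.

The step drawn here, read from left to right, is a 1,3-dipolar cycloaddition of a nitrile sulfide to an alkene.

Throughout, the level is B3LYP-D3(BJ)/def2-SVP in the gas phase and the energies are given in electronic energy, unless something else is named; a barrier is counted from the complex of the two partners. Likewise, bond orders are Wiberg bond orders in the IAO basis and charges are IAO charges.

Take C9-C8 and S1-C4: 2% into the stretch of the path in which the bonds change, the electronic energy at B3LYP-D3(BJ)/def2-SVP in the gas phase stands at 7.8 kcal/mol above the complex of the two partners; C9-C8 is 2.58 Å long (bond order 0.06), S1-C4 is 3.05 Å long (0.05).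

Where does the transition state lie? The transition state comes at 27% of the stretch of the path in which the bonds change.

Look again at C9-C8 and S1-C4: 27% into the stretch of the path in which the bonds change, the electronic energy at B3LYP-D3(BJ)/def2-SVP in the gas phase stands at 12.6 kcal/mol above the complex of the two partners; C9-C8 is 2.20 Å long (bond order 0.29), S1-C4 is 2.87 Å long (0.21).

How far have the bond changes come at that point? Judged by how far the bond changes have come, the transition state is early.

The path runs in one stage.

How high is the climb to this transition state? The calculation gives a barrier of 12.6 kcal/mol in electronic energy above the complex of the two partners at B3LYP-D3(BJ)/def2-SVP in the gas phase. Beside it stands a barrier of 16.1 kcal/mol in electronic energy above the complex of the two partners at ωB97M-V/def2-TZVP//B3LYP-D3(BJ)/def2-SVP in the gas phase.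

The point at 27% of the stretch of the path in which the bonds change is not the path's end: its energy stands 50.3 kcal/mol above the minimum at the product end of the path. The step has a -37.7 kcal/mol reaction energy in electronic energy between the minima at the two ends of the path at B3LYP-D3(BJ)/def2-SVP in the gas phase. B3LYP-D3(BJ)/def2-SVP puts this step's reaction energy too high: on the same geometries ωB97M-V/def2-TZVP gives -45.9 kcal/mol.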